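The diene `N#C[C:5]1=[CH:2]C[CH:6]=[CH:7]1` carries a cyano group on C5, an internal carbon bonded to the terminus C2 and to the internal carbon C7. The other terminus, C6, bears only hydrogen, and a methylene group links C2 and C6. The dienophile `N#C[CH:9]=[CH2:3]` has its cyano group on C9, and C3 is the bare methylene end. Two new bonds must join these partners, and the fork lies in which dienophile carbon meets which terminus. In the para paths C2-C3 and C6-C9 form; in the meta paths C2-C9 and C6-C3 form. On every path C5-C7 rises to a double bond, while C2-C5, C7-C6 and C3-C9 each drop to a single bond. Each pairing comes in an exo and an endo form, and on all four paths the reacting atoms form a ring of six atoms at the transition state. The products are `N#CC1=C[C@@H]2C[C@H]1C[C@H]2C#N` (exo para), `N#CC1=C[C@H]2C[C@@H]1C[C@H]2C#N` (endo para), `N#CC1=C[C@@H]2C[C@H](C#N)[C@H]1C2` (endo meta) and `N#CC1=C[C@@H]2C[C@H]1[C@@H](C#N)C2` (exo meta).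

From these structures the forecaster reasoned that the cyano group on C5 would give the terminus C2 the larger frontier coefficient. The forecaster expected that C3 would carry the larger coefficient on the dienophile, and that joining C2 to C3 would keep the two cyano groups apart. The forecaster argued that the meta pairing would set C9 and its cyano group right beside the cyano group on C5, and that both para paths would lie below both meta paths. For the para pairing it reasoned that the endo cyano group would gain some overlap with C5 and C7, and that endo para would lie lowest of all with exo para just above. For the meta pairing it expected that repulsion between the two cyano groups would cancel any endo advantage, and that exo meta would lie below endo meta.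

Unless something else is named, an energy here is an electronic energy at ωB97M-V/def2-TZVP on geometries from B3LYP-D3(BJ)/def2-SVP in the gas phase, and a barrier is counted from the separated molecules. The blind forecast that the barriers would rise in the order the endo para path, the exo para path, the exo meta path and the endo meta path holds as far as the calculation tells them apart: in rising order of the barrier in electronic energy above the separated molecules at ωB97M-V/def2-TZVP//B3LYP-D3(BJ)/def2-SVP in the gas phase: the exo para path, 14.5 kcal/mol, and the exo meta path, 14.9 kcal/mol, and the endo para path, 15.2 kcal/mol, about the same; the endo meta path, 16.8 kcal/mol.

Between the two exo paths, the barrier in electronic energy above the separated molecules at ωB97M-V/def2-TZVP//B3LYP-D3(BJ)/def2-SVP in the gas phase of the exo meta path and that of the exo para path lie 0.4 kcal/mol apart, which counts as about the same, and the exo para path and the exo meta path lie too close to name a winner. Within the para pairing, the barrier in electronic energy above the separated molecules at ωB97M-V/def2-TZVP//B3LYP-D3(BJ)/def2-SVP in the gas phase of the exo para path and that of the endo para path lie 0.7 kcal/mol apart, which counts as about the same. For the endo meta path, the barrier in electronic energy above the separated molecules at ωB97M-V/def2-TZVP//B3LYP-D3(BJ)/def2-SVP in the gas phase of the exo para path lies 2.3 kcal/mol below that of the endo meta path.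

What do the four transition states look like? The charges are IAO charges and the bond orders are of Wiberg's kind, in the IAO basis, at B3LYP-D3(BJ)/def2-SVP. In the optimised structures, the transition state is early in all four paths. On the para side, the bonds to watch are C2-C3 and C6-C9. C2-C3 at the transition state of the exo para path, 2.06 Å, is shorter than C6-C9, 2.46 Å, and at the transition state of the exo para path, C6-C9 is less advanced than C2-C3. The endo para structure carries these two bonds as well: C2-C3 at the transition state of the endo para path, 2.07 Å, is shorter than C6-C9, 2.45 Å, and at the transition state of the endo para path, C6-C9 is less advanced than C2-C3. On the meta side, the bonds to watch are C2-C9 and C6-C3. C6-C3 at the transition state of the endo meta path, 2.14 Å, is shorter than C2-C9, 2.33 Å. In the exo meta structure, C6-C3 at the transition state of the exo meta path, 2.15 Å, is shorter than C2-C9, 2.31 Å.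

Turning to the products, the calculation comes to a reaction energy on the exo para path of -31.5 kcal/mol in electronic energy between the separate, relaxed molecules of the two sides at ωB97M-V/def2-TZVP//B3LYP-D3(BJ)/def2-SVP in the gas phase. The endo para product shows a reaction energy on the endo para path of -31.3 kcal/mol in electronic energy between the separate, relaxed molecules of the two sides at ωB97M-V/def2-TZVP//B3LYP-D3(BJ)/def2-SVP in the gas phase. The endo meta product shows a reaction energy on the endo meta path of -30.4 kcal/mol in electronic energy between the separate, relaxed molecules of the two sides at ωB97M-V/def2-TZVP//B3LYP-D3(BJ)/def2-SVP in the gas phase. The exo meta product shows a reaction energy on the exo meta path of -31.4 kcal/mol in electronic energy between the separate, relaxed molecules of the two sides at ωB97M-V/def2-TZVP//B3LYP-D3(BJ)/def2-SVP in the gas phase.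

A second set of barriers completes the comparison. For the first of the four, the computed value is a barrier on the exo para path of 8.5 kcal/mol in electronic energy above the separated molecules at B3LYP-D3(BJ)/def2-SVP in the gas phase. Next comes a barrier on the endo para path of 9.3 kcal/mol in electronic energy above the separated molecules at B3LYP-D3(BJ)/def2-SVP in the gas phase. Beside these stands a barrier on the endo meta path of 11.3 kcal/mol in electronic energy above the separated molecules at B3LYP-D3(BJ)/def2-SVP in the gas phase. Then comes a barrier on the exo meta path of 9.7 kcal/mol in electronic energy above the separated molecules at B3LYP-D3(BJ)/def2-SVP in the gas phase.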